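`COC(=O)[C:2]1=[CH:4]C[CH:7]=[CH:3]1.c1coc([CH:8]=[O:6])n1`

On the drawing, the ester group sits on C2, right next to C4, and the oxazole ring sits on the aldehyde carbon C8: `COC(=O)[C:2]1=[CH:4]C[CH:7]=[CH:3]1.c1coc([CH:8]=[O:6])n1>>COC(=O)[C:2]1=[CH:3][C@@H:7]2C[C@H:4]1[C@H:8](c1ncco1)[O:6]2`. The ester-bearing ring has five carbons and two double bonds, C2-C4 and C3-C7, with C4 and C7 at the ends of that diene. The aldehyde has its double bond at C8-O6. Two bonds form, C4-C8 and C7-O6. C8-O6, C4-C2 and C3-C7 each drop to a single bond, and C2-C3 rises to a double bond. The step drawn here, read from left to right, is a hetero-Diels-Alder reaction of a diene with a heterodienophile. At the transition state the reacting atoms form a ring of six atoms, endo.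

The forecaster reasoned that the ester group and the oxazole ring would both withdraw electron density, and it thought that neither partner would be a strong donor. The forecaster thought a carbonyl would be a weaker dienophile than an activated alkene. That should make for a harder climb, though the fixed shape of the ring diene should ease it. For the overall energy, the forecaster reasoned that three double bonds would be traded for two new single bonds and one new carbon-carbon double bond. It expected less gain than in an all-carbon cycloaddition because the carbonyl pi bond would be strong and the aldehyde's conjugation with the oxazole would be lost. It thought the bicyclic product and the lost diene conjugation would trim the gain further. It concluded that the reaction would still release energy.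

Now the climb itself. The level is ωB97M-V/def2-TZVP//B3LYP-D3(BJ)/def2-SVP in the gas phase, the energies are given in electronic energy and a barrier is counted from the separated molecules, unless something else is named. The calculation gives a 16.2 kcal/mol barrier in electronic energy above the separated molecules at ωB97M-V/def2-TZVP//B3LYP-D3(BJ)/def2-SVP in the gas phase. The blind forecast of 24.0 kcal/mol for the barrier in electronic energy above the separated molecules at ωB97M-V/def2-TZVP//B3LYP-D3(BJ)/def2-SVP in the gas phase came out 7.8 kcal/mol too high.

The complex of the two partners gives a second place to start the count. From there the step shows a 23.6 kcal/mol barrier in electronic energy above the complex of the two partners at ωB97M-V/def2-TZVP//B3LYP-D3(BJ)/def2-SVP in the gas phase. Counted from the complex of the two partners the barrier in electronic energy at B3LYP-D3(BJ)/def2-SVP in the gas phase is 10.5 kcal/mol higher than counted from the separated molecules. The depth of the complex is no sharp number here: in a double-zeta basis close partners borrow each other's basis functions, and that lowers both the complex and the transition state by a few kcal/mol against the separated molecules.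

Next comes the choice of method. Level after level on the same structures (the saddle point and the minima on both sides, from B3LYP-D3(BJ)/def2-SVP), the barrier in electronic energy above the separated molecules in the gas phase reads 12.9 kcal/mol at B3LYP-D3(BJ)/def2-SVP, 17.7 kcal/mol at B3LYP-D3(BJ)/def2-TZVP, 13.3 kcal/mol at M06-2X/6-31G(d), 19.7 kcal/mol at ωB97X-D/def2-TZVP and 16.2 kcal/mol at ωB97M-V/def2-TZVP. Each method can be set against the one that made the geometry. In the first comparison, from B3LYP-D3(BJ)/def2-SVP to B3LYP-D3(BJ)/def2-TZVP//B3LYP-D3(BJ)/def2-SVP the barrier, counted from the separated molecules, rises by 4.8 kcal/mol; both barriers are in electronic energy in the gas phase. In the second, from B3LYP-D3(BJ)/def2-SVP to ωB97X-D/def2-TZVP//B3LYP-D3(BJ)/def2-SVP the barrier, counted from the separated molecules, rises by 6.8 kcal/mol; both barriers are in electronic energy in the gas phase. In the third, from B3LYP-D3(BJ)/def2-SVP to M06-2X/6-31G(d)//B3LYP-D3(BJ)/def2-SVP the barrier, counted from the separated molecules, moves by 0.4 kcal/mol: the two values count as about the same; both barriers are in electronic energy in the gas phase.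

Solvent is the final check, with two continuum models for each of two solvents. For the first solvent, going from the gas phase to a conductor-like polarizable continuum model of acetonitrile at B3LYP-D3(BJ)/def2-SVP, in electronic energy, moves the barrier, counted from the separated molecules, by 0.5 kcal/mol: the two values count as about the same, and going from the gas phase to the SMD (solvation model based on density) continuum model of acetonitrile at B3LYP-D3(BJ)/def2-SVP, in electronic energy, moves the barrier, counted from the separated molecules, by 0.4 kcal/mol: the two values count as about the same. For the second solvent, going from the gas phase to a conductor-like polarizable continuum model of toluene at B3LYP-D3(BJ)/def2-SVP, in electronic energy, moves the barrier, counted from the separated molecules, by 0.3 kcal/mol: the two values count as about the same, and going from the gas phase to the SMD (solvation model based on density) continuum model of toluene at B3LYP-D3(BJ)/def2-SVP, in electronic energy, moves the barrier, counted from the separated molecules, by 1.0 kcal/mol: the two values count as about the same.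

The step ends with a -14.1 kcal/mol reaction energy in electronic energy between the separate, relaxed molecules of the two sides at ωB97M-V/def2-TZVP//B3LYP-D3(BJ)/def2-SVP in the gas phase. The blind forecast of -13.0 kcal/mol for the reaction energy in electronic energy between the separate, relaxed molecules of the two sides at ωB97M-V/def2-TZVP//B3LYP-D3(BJ)/def2-SVP in the gas phase came out 1.1 kcal/mol too high, which counts as a hit. The path shows a -6.7 kcal/mol reaction energy in electronic energy between the minima at the two ends of the path at ωB97M-V/def2-TZVP//B3LYP-D3(BJ)/def2-SVP in the gas phase. It also shows a -0.6 kcal/mol reaction energy in electronic energy between the minima at the two ends of the path at B3LYP-D3(BJ)/def2-SVP in the gas phase.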